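`CC[CH2:1][C:5]Cl`

A: H1-C5 has to form and H1-C1 has to break, so H1 passes from C1 to the neighbouring carbon C5. The reaction as drawn is `CC[CH2:1][C:5]Cl>>CC/[CH:1]=[CH:5]/Cl`.

B: Read me the left side, atom by atom.

A: C1 carries H1, a second hydrogen and an ethyl group, and it is bonded to C5. That makes four neighbours for C1. C5 has two neighbours as drawn, C1 and the chlorine.

B: Now the right side.

A: C1 keeps its ethyl group and its second hydrogen and has lost H1, which leaves it three neighbours. C5 keeps the chlorine and has gained H1, which gives it three neighbours as well. C1-C5 rises to a double bond. As drawn, from left to right, this step is a 1,2-shift of hydrogen in a singlet carbene.

B: The chlorine stays on C5 on both sides, and the ethyl group stays on C1. The four carbons form one unbranched chain on both sides, with C5 at its end. So the atoms to watch are H1, C1 and C5. Take the path from the reactant end to the product end.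

A: Along it we need energies and bond orders. Unless something else is named, barriers are counted from the minimum at the reactant end of the path and given in electronic energy, in the gas phase, at B3LYP-D3(BJ)/def2-SVP. In addition, by bond order is meant the Wiberg bond order in the IAO basis. The path has a single stage.

B: Start with H1 between C1 and C5, at the opening of the stretch in which the bonds change. How far does it stand from each carbon?

A: The point at 1% of the stretch of the path in which the bonds change has an electronic energy at B3LYP-D3(BJ)/def2-SVP in the gas phase of 2.2 kcal/mol above the minimum at the reactant end of the path, with 1.84 Å for H1-C5 (bond order 0.10), 1.13 Å for H1-C1 (0.82).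

B: Where does the transition state lie?

A: The transition state comes at 52% of the stretch of the path in which the bonds change. At the transition state the two forming and breaking bonds stand, on average, at 46% of their change in bond order; under 40% counts as early and over 60% as late, so it is central; the per cent of the stretch measures something else, the place on the way.

B: How high is the barrier?

A: The calculation gives a barrier of 9.5 kcal/mol in electronic energy above the minimum at the reactant end of the path at B3LYP-D3(BJ)/def2-SVP in the gas phase. Beside it stands a barrier of 8.7 kcal/mol in electronic energy above the minimum at the reactant end of the path at ωB97M-V/def2-TZVP//B3LYP-D3(BJ)/def2-SVP in the gas phase.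

B: Look at H1 once again, now between C5 and C1 at that point. What do H1-C5 and H1-C1 show there?

A: The point at 52% of the stretch of the path in which the bonds change has an electronic energy at B3LYP-D3(BJ)/def2-SVP in the gas phase of 9.5 kcal/mol above the minimum at the reactant end of the path, with 1.32 Å for H1-C5 (bond order 0.45), 1.30 Å for H1-C1 (0.46). From the point at 52% of that stretch the energy has 70.7 kcal/mol yet to fall to the minimum at the product end of the path. The step carries a -61.2 kcal/mol reaction energy in electronic energy between the minima at the two ends of the path at B3LYP-D3(BJ)/def2-SVP in the gas phase.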